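`[CH:3]#[N+:6][NH-:7].C/[CH:5]=[CH:8]/C>>C[C@@H:5]1[CH:3]=[N:6][NH:7][C@H:8]1C`

`[CH:3]#[N+:6][NH-:7].CS(=O)(=O)/[CH:8]=[CH:5]/C>>CS(=O)(=O)[C@@H:8]1[NH:7][N:6]=[CH:3][C@H:5]1C`

The pair shown is made of two reactions of a single class: from left to right as drawn, a 1,3-dipolar cycloaddition of a nitrile imine to an alkene each time.

Same in both: the methyl member and the methylsulfonyl member each have the identical nitrile imine on the left-hand side, with C3 triple-bonded to N6, a formal plus charge on N6 and a formal minus charge on N7. Its partner on that side is a separate alkene with a double bond between C5 and C8. The right-hand side of each reaction is one molecule, a five-membered ring of C3, N6, N7, C8 and C5 that carries no formal charges. That ring has two bonds the left-hand side lacks: C3-C5 and N7-C8. C5-C8 drops to a single bond, and the triple bond between C3 and N6 is a double bond on the right-hand side. The one changed group is the substituent on C8: a methyl group in the methyl member, and a methylsulfonyl group, attached through its sulfur, in the methylsulfonyl member. It sits directly on an atom whose bonds change. On the left-hand side, C8 is an alkene carbon; on the right-hand side, it is a ring carbon bonded to N7 and C5.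

The same structures, optimised at B3LYP-D3(BJ)/def2-SVP, are used for both kinds of energy, and the harmonic frequencies come from that level; right-hand side less left-hand side, taken between the separate, relaxed molecules of the two sides: that is either member's reaction energy; neither the level nor the medium changes: each number is a reaction energy at B3LYP-D3(BJ)/def2-SVP in the gas phase; a difference of 1.0 kcal/mol or less is too close to call; above that, the lower reaction energy is the more negative or less positive one; each free energy is that of ideal gases at 1 atm and 298.15 K; where two molecules become one, the free motion of two is traded for vibration in one, and the entropy so lost puts the reaction energy in free energy above the electronic one.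

The methyl member has a reaction energy of -62.3 kcal/mol in electronic energy, the methylsulfonyl member one of -66.6 kcal/mol, so that the methylsulfonyl member lies 4.3 kcal/mol lower.

The reaction energies in free energy are -43.8 kcal/mol (the methyl member) and -47.6 kcal/mol (the methylsulfonyl member); the two differ by 3.8 kcal/mol, with the methylsulfonyl member the lower.

On paper, the methylsulfonyl member's reaction forwards and the methyl member's backwards add up to an exchange, whose energy is the methylsulfonyl member's reaction energy less the methyl member's.

As the kind of energy changes, the methyl member's reaction energy shifts by +18.5 kcal/mol, the methylsulfonyl member's by +19.0 kcal/mol; with its sign, the difference is -4.3 kcal/mol before and -3.8 kcal/mol after the change, 0.5 kcal/mol apart.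

Within the class (149 counted pairs from 178 reactions), a pair's difference changes by a median of 0.4 kcal/mol, against 19.2 kcal/mol for a reaction energy alone, both as sizes; in eight pairs out of ten the change is 0.8 kcal/mol or less; a lower member is named in electronic energy in 101 pairs; in free energy that member stays lower in 93, gives way in none, and the call is too close in 8; this pair was itself counted.

On a further pair from this class, take the difference as it stands in electronic energy and use that value in free energy: eight pairs out of ten stay within 0.8 kcal/mol; of the 101 ranked pairs the ranking survives in 93; single reaction energies are shifted at least twice as much, 19.2 kcal/mol against 0.4 kcal/mol in the median; the counts compare one setting with the other and give no verdict on the harmonic treatment.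

Carried over unchanged, this pair's difference would be off by 0.5 kcal/mol, within the 0.8 kcal/mol allowed; the methylsulfonyl member stays the lower member, in electronic energy and in free energy.

How often such an estimate holds was counted on some computed cases of the class; for further cases it may hold less often.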